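How high is the barrier of this step, and which number do I mean when I say "the barrier"?

Start with the reaction as drawn: `C/[N:5]=[N+:1](\C)[N-:6]C(=O)CC#N.CS[C:7]#[CH:4]>>CS[C:7]1=[CH:4][N:5](C)[N:1](C)[N:6]1C(=O)CC#N`. N6 carries the formal negative charge and an acyl group that ends in a cyano group. N1 carries the formal positive charge and a methyl group, and N5 carries a methyl group too. In the other molecule, C7 bears the methylthio group and C4 bears one hydrogen.

As drawn, from left to right, this step is a 1,3-dipolar cycloaddition of an azimine to an alkyne.

Two bonds form, N5-C4 and N6-C7, and N5-N1 drops to a single bond. C4-C7 is drawn triple on the left and double on the right. The product holds a five-membered ring.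

The forecaster reasoned that the methyl groups on N1 and N5 would add mild resistance. The forecaster reasoned that the acyl group would withdraw some of the charge that made the azimine reactive. The forecaster argued that the azimine was a high-energy partner and that the alkyne was activated. The forecaster concluded that the barrier would not be especially low. For the reaction energy, the forecaster reasoned that two sigma bonds would replace two pi bonds. It reasoned that the charge separation of the azimine would be given up. The forecaster concluded that the step would run clearly downhill without being enormously so.

To put a figure on the step, note that unless something else is named, an energy here is an electronic energy at ωB97M-V/def2-TZVP on geometries from B3LYP-D3(BJ)/def2-SVP in the gas phase, and a barrier is counted from the separated molecules. The bare electronic energy gives the step a 10.3 kcal/mol barrier in electronic energy above the separated molecules at ωB97M-V/def2-TZVP//B3LYP-D3(BJ)/def2-SVP in the gas phase. The blind forecast of 17.0 kcal/mol for the barrier in electronic energy above the separated molecules at ωB97M-V/def2-TZVP//B3LYP-D3(BJ)/def2-SVP in the gas phase lies 6.7 kcal/mol over the calculated value.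

Now take the other kinds of energy in turn. With zero-point energy included, the step has an 11.8 kcal/mol barrier in electronic energy with zero-point energy above the separated molecules at ωB97M-V/def2-TZVP//B3LYP-D3(BJ)/def2-SVP in the gas phase.

The enthalpy of activation is the heat content of the saddle point minus that of the separated molecules, with zero-point and thermal vibrational energy counted in. The calculation places it as an 11.0 kcal/mol barrier in enthalpy above the separated molecules at ωB97M-V/def2-TZVP//B3LYP-D3(BJ)/def2-SVP in the gas phase.

Free energy brings a 26.8 kcal/mol barrier in free energy (harmonic, 1 atm) above the separated molecules at ωB97M-V/def2-TZVP//B3LYP-D3(BJ)/def2-SVP in the gas phase. The Grimme treatment of the low modes leads to a 26.3 kcal/mol barrier in free energy (low modes after Grimme, 1 atm) above the separated molecules at ωB97M-V/def2-TZVP//B3LYP-D3(BJ)/def2-SVP in the gas phase. A change of standard state leads to a 24.9 kcal/mol barrier in free energy (harmonic, 1 M) above the separated molecules at ωB97M-V/def2-TZVP//B3LYP-D3(BJ)/def2-SVP in the gas phase. The same change, applied to the Grimme treatment, leads to a 24.4 kcal/mol barrier in free energy (low modes after Grimme, 1 M) above the separated molecules at ωB97M-V/def2-TZVP//B3LYP-D3(BJ)/def2-SVP in the gas phase.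

Where does the step lead? The path ends with a -49.8 kcal/mol reaction energy in electronic energy between the minima at the two ends of the path at ωB97M-V/def2-TZVP//B3LYP-D3(BJ)/def2-SVP in the gas phase. The geometry method gives a -50.4 kcal/mol reaction energy in electronic energy between the minima at the two ends of the path at B3LYP-D3(BJ)/def2-SVP in the gas phase. The step also carries a -62.0 kcal/mol reaction energy in electronic energy between the separate, relaxed molecules of the two sides at ωB97M-V/def2-TZVP//B3LYP-D3(BJ)/def2-SVP in the gas phase. The blind forecast of -40.0 kcal/mol for the reaction energy in electronic energy between the separate, relaxed molecules of the two sides at ωB97M-V/def2-TZVP//B3LYP-D3(BJ)/def2-SVP in the gas phase lies 22.0 kcal/mol over the calculated value.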